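Looking at this as someone who makes molecules, I start with the drawing. The reactant is `CC(=O)[C:7]1=[CH:1][CH2:9]N(C)[CH2:8]1`, a ring of five atoms: C7, C1, C9, the nitrogen and C8. The nitrogen carries a methyl group. C7 carries an acetyl group and is joined by a double bond to C1, which holds one hydrogen. C8 and C9 each hold two hydrogens and each is bonded to the nitrogen. C8 stands next to C7, and C9 stands next to C1. So the two carbons that will lose hydrogen are linked through the nitrogen on one side and through C7 and C1 on the other.

The products are `CC(=O)[c:7]1[cH:1][cH:9]n(C)[cH:8]1` and `[H][H]`. H8 leaves C8 and H9 leaves C9, and the two go off as one molecule. H9-H8 forms, while H9-C9 and C8-H8 break. In the ring, C9-C1 rises to a double bond, C7-C8 rises to a double bond, and C1-C7 drops to a single bond. The acetyl group and the methyl group stay as drawn.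

As drawn, from left to right, this step is a loss of dihydrogen from a five-membered ring (a 1,4-elimination across the ring).

What would one expect from these structures alone? The forecaster pictured the two hydrogens approaching each other across the ring. The forecaster reasoned that the barrier would come from breaking two carbon-hydrogen bonds in a single step. The forecaster thought that the nitrogen lone pair and the stabilisation gained by the new ring should pull that barrier down. The forecaster judged the barrier from these points and wrote down a figure.

The forecaster also argued that the two departing hydrogens would differ. The forecaster supposed, probably wrongly, that the hydrogen on C8 should sit in a more electron-poor setting because C7 next door carries the acetyl group; by conjugation that group withdraws from C1 and so acidifies the hydrogens on C9 instead. On the forecaster's premise, C8-H8 should loosen before H9-C9. The forecaster expected that difference to be small, so the change should still run in one stage. The transition state should lie roughly midway between the two ends, with H9-H8 and both breaking bonds partly developed.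

Now to the calculation. Unless something else is named, an energy here is an electronic energy at B3LYP-D3(BJ)/def2-SVP in the gas phase, and a barrier is counted from the minimum at the reactant end of the path. The things to watch are the distance between the two hydrogens and the hold that each carbon keeps on its hydrogen. Charges are IAO charges and bond orders are Wiberg bond orders in the IAO basis.

Look at the two departing hydrogens and the carbons that hold them: at 4% of the stretch of the path in which the bonds change the electronic energy at B3LYP-D3(BJ)/def2-SVP in the gas phase is 21.3 kcal/mol above the minimum at the reactant end of the path, with H9-H8 at 1.67 Å (bond order 0.05), H9-C9 at 1.20 Å (0.83), C8-H8 at 1.18 Å (0.85).

Where along the way does the transition state lie? The transition state comes at 36% of the stretch of the path in which the bonds change. The three bonds at this point deserve a close look: at 36% of the stretch of the path in which the bonds change the electronic energy at B3LYP-D3(BJ)/def2-SVP in the gas phase is 44.8 kcal/mol above the minimum at the reactant end of the path, with H9-H8 at 1.12 Å (bond order 0.39), H9-C9 at 1.52 Å (0.47), C8-H8 at 1.47 Å (0.49).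

How high is the climb to this transition state? It comes out as a 44.8 kcal/mol barrier in electronic energy above the minimum at the reactant end of the path at B3LYP-D3(BJ)/def2-SVP in the gas phase. Beside it stands a 47.2 kcal/mol barrier in electronic energy above the minimum at the reactant end of the path at ωB97M-V/def2-TZVP//B3LYP-D3(BJ)/def2-SVP in the gas phase. The blind forecast of 43.0 kcal/mol for the barrier in electronic energy above the minimum at the reactant end of the path at B3LYP-D3(BJ)/def2-SVP in the gas phase lies 1.8 kcal/mol under the calculated value and counts as a hit. As for where it sits between the two ends, the blind forecast that the transition state would be central holds: judged by how far the bond changes have come, the transition state is central.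

Do the bonds move together or one after the other? The two carbon-hydrogen bonds are the pair to compare at the transition state. At the transition state, H9-C9 and C8-H8 are about equally far along. Over the whole stretch, H9-C9 is half changed at 36% of the stretch of the path in which the bonds change, and C8-H8 is half changed at 38% of that stretch. For the new bond between the two hydrogens, H9-H8 is half changed at 42% of that stretch. The blind forecast that C8-H8 would change before H9-C9 along the path stays open: the calculation does not settle it. On the shape of the path, the forecast that the path would run in one stage holds: along the path the bonds change in one stage.

The next place to look is the far side of the stretch, at the new hydrogen pair and the two carbons.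

At 99% of the stretch of the path in which the bonds change the electronic energy at B3LYP-D3(BJ)/def2-SVP in the gas phase is 12.8 kcal/mol above the minimum at the reactant end of the path, with H9-H8 at 0.77 Å (bond order 0.93), H9-C9 at 2.15 Å (0.04), C8-H8 at 2.12 Å (0.04).

The point at 99% of that stretch is not the path's end: its energy stands 12.2 kcal/mol above the minimum at the product end of the path. The calculation gives a 0.6 kcal/mol reaction energy in electronic energy between the minima at the two ends of the path at B3LYP-D3(BJ)/def2-SVP in the gas phase.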